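Two reactants are drawn, and the groups on or beside their reacting atoms can be read directly from the scheme: `O=C1CC[N+:1](=[CH2:3])[N-:8]1.c1cc([C:5]#[CH:7])co1>>O=C1CC[N:1]2[CH2:3][C:5](c3ccoc3)=[CH:7][N:8]12`. The first reactant, `[CH2:3]=[N+:1]1CCC(=O)[N-:8]1`, is a five-membered ring that holds a carbonyl group and two adjacent nitrogens. N1 carries a formal positive charge and is joined by a double bond to C3, a methylene end outside the ring. N8 carries a formal negative charge and stands next to the carbonyl carbon. In the second reactant, `[CH:7]#[C:5]c1ccoc1`, C5 and C7 are the ends of a triple bond: C5 bears a furan ring, and C7 bears one hydrogen. As drawn, from left to right, this step is a 1,3-dipolar cycloaddition of an azomethine imine to an alkyne.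

The product is `O=C1CC[N:1]2[CH2:3][C:5](c3ccoc3)=[CH:7][N:8]12`, with two five-membered rings that share the two nitrogens. Two bonds form, C3-C5 and N8-C7. C3-N1 drops to a single bond, and C5-C7 drops to a double bond that keeps the furan ring on C5.

The saddle point of this step and the minima on both sides were optimised at B3LYP-D3(BJ)/def2-SVP, and every other level discussed here is a single-point energy on those structures. What does each change of level do to the barrier of this one saddle point? How high does the barrier stand at each level? And what becomes of the energy of the whole step?

What follows is electronic energy at B3LYP-D3(BJ)/def2-SVP in the gas phase, with each barrier counted from the separated molecules, wherever nothing else is named. The shifts come first, one functional after another. Two levels carry the name of the functional used for the structures. For the first of them, going from B3LYP-D3(BJ)/def2-SVP to B3LYP/def2-SVP//B3LYP-D3(BJ)/def2-SVP, in electronic energy in the gas phase, raises the barrier, counted from the separated molecules, by 7.6 kcal/mol. For the second, going from B3LYP-D3(BJ)/def2-SVP to B3LYP-D3(BJ)/6-31G(d)//B3LYP-D3(BJ)/def2-SVP, in electronic energy in the gas phase, moves the barrier, counted from the separated molecules, by 0.8 kcal/mol: the two values count as about the same. A second functional then enters with two basis sets. With the basis set of the structures, going from B3LYP-D3(BJ)/def2-SVP to PBE0-D3(BJ)/def2-SVP//B3LYP-D3(BJ)/def2-SVP, in electronic energy in the gas phase, lowers the barrier, counted from the separated molecules, by 1.5 kcal/mol. With the other basis set, going from B3LYP-D3(BJ)/def2-SVP to PBE0-D3(BJ)/def2-TZVP//B3LYP-D3(BJ)/def2-SVP, in electronic energy in the gas phase, raises the barrier, counted from the separated molecules, by 1.9 kcal/mol. A third functional remains, and for it going from B3LYP-D3(BJ)/def2-SVP to M06-2X/def2-TZVP//B3LYP-D3(BJ)/def2-SVP, in electronic energy in the gas phase, raises the barrier, counted from the separated molecules, by 5.1 kcal/mol.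

The barriers themselves stand in the same order. The reference value in the calculation is a 6.7 kcal/mol barrier above the separated molecules, in electronic energy at B3LYP-D3(BJ)/def2-SVP in the gas phase. The first entry of the series is a 14.3 kcal/mol barrier above the separated molecules, in electronic energy at B3LYP/def2-SVP//B3LYP-D3(BJ)/def2-SVP in the gas phase. Next comes a 5.9 kcal/mol barrier above the separated molecules, in electronic energy at B3LYP-D3(BJ)/6-31G(d)//B3LYP-D3(BJ)/def2-SVP in the gas phase. The second functional opens with a 5.2 kcal/mol barrier above the separated molecules, in electronic energy at PBE0-D3(BJ)/def2-SVP//B3LYP-D3(BJ)/def2-SVP in the gas phase. Its other basis set carries an 8.6 kcal/mol barrier above the separated molecules, in electronic energy at PBE0-D3(BJ)/def2-TZVP//B3LYP-D3(BJ)/def2-SVP in the gas phase. The series ends with an 11.8 kcal/mol barrier above the separated molecules, in electronic energy at M06-2X/def2-TZVP//B3LYP-D3(BJ)/def2-SVP in the gas phase.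

The whole step, from the two reactants to the bicyclic product, is taken through the same levels. The computed reference is a reaction energy that comes to -62.2 kcal/mol between the separate, relaxed molecules of the two sides, in electronic energy at B3LYP-D3(BJ)/def2-SVP in the gas phase. The first entry is a reaction energy that comes to -55.3 kcal/mol between the separate, relaxed molecules of the two sides, in electronic energy at B3LYP/def2-SVP//B3LYP-D3(BJ)/def2-SVP in the gas phase. Next stands a reaction energy that comes to -61.3 kcal/mol between the separate, relaxed molecules of the two sides, in electronic energy at B3LYP-D3(BJ)/6-31G(d)//B3LYP-D3(BJ)/def2-SVP in the gas phase. The second functional opens with a reaction energy that comes to -71.6 kcal/mol between the separate, relaxed molecules of the two sides, in electronic energy at PBE0-D3(BJ)/def2-SVP//B3LYP-D3(BJ)/def2-SVP in the gas phase. Its other basis set carries a reaction energy that comes to -63.8 kcal/mol between the separate, relaxed molecules of the two sides, in electronic energy at PBE0-D3(BJ)/def2-TZVP//B3LYP-D3(BJ)/def2-SVP in the gas phase. The series ends with a reaction energy that comes to -56.5 kcal/mol between the separate, relaxed molecules of the two sides, in electronic energy at M06-2X/def2-TZVP//B3LYP-D3(BJ)/def2-SVP in the gas phase.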